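How high is the barrier when a ring system swings past the core that carries it? Energies and geometries stem from a neural network potential named OrbMol v2. Before you look at any energy, turn to the drawing, for your reasoning begins there. Here is compound P: `COc1c(OC(C)C)cc2c(c1OC(C)C)[c:6](=[O:1])[c:7](-[c:3]1[c:9]3[cH:4]cccc3s[cH:12]1)[c:2](-[n:5]1ncn[cH:8]1)[o:10]2`. And here is compound Q: `CS(=O)(=O)c1cc[c:13](-[c:17]2oc3ccccc3[c:16](=O)[c:15]2-[c:18]2[cH:14]ccc3cccc[c:19]32)cc1`.

Read both from the ketone outward. Each core is a benzene ring fused to a pyranone ring, and the moving bond leaves the pyranone ring at the carbon between the ketone carbon and the carbon that holds the ring oxygen. What kind of step is this? In each the step is a biaryl-type turn through the plane. Now look for what differs at the moving part. In compound P the far end of C7-C3 is a benzothiophene, attached through its thiophene ring, and the neighbour on the core is a triazole attached at N5. In compound Q the far end of C15-C18 is a naphthalene, and the neighbour on the core is a phenyl ring attached at C13.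

Take compound P first. What stands around the bond? Of the four atoms beside the axis of compound P, C6 bears a carbonyl oxygen, C2 bears an aryl ring, C12 bears a hydrogen and C9 belongs to a fused ring. Which atoms meet during the turn? Going through the plane brings C2 of compound P past C12 and C6 past C9. What happens to the ring planes? At the saddle point the angle between the two ring planes of compound P comes to 4°; it is about 70° in the first minimum and about 70° in the second minimum. How near do the atoms come? Where C2 of compound P passes C12, the nearest approach is N5···H12 at 2.24 Å. Find both on the drawing: N5 sits in the triazole ring, H12 on the thiophene ring. On the edge where C6 of compound P faces C9, the closest contact at the saddle point is O1···H4 at 1.97 Å. Here O1 is the ketone oxygen, and H4 sits on the benzene ring of the benzothiophene. C2-N5 of compound P turns as well on the way. Barriers count from the first minimum, as gas-phase electronic energy. The climb ends at a saddle point 15.0 kcal/mol above the start for compound P. A single starting conformer stands behind each barrier. Counted from the start, the final form of compound P is 2.1 kcal/mol higher. You also read off a return barrier of compound P of 12.9 kcal/mol.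

Now read compound Q the same way. Around C15-C18 of compound Q, C16 bears a carbonyl oxygen, C17 bears an aryl ring, C14 bears a hydrogen and C19 belongs to a fused ring. At the saddle point C17 of compound Q faces C14 and C16 faces C19. How do its ring planes move? The angle between the two ring planes of compound Q moves from about 70° through 6° at the transition state to about 70°. On the edge where C17 of compound Q faces C14, the closest contact at the transition state is C13···H14 at 2.22 Å. On the drawing, C13 is the phenyl carbon attached to the core, and H14 sits on C14 of the naphthalene. C13-C17 of compound Q turns as well on the way. And the energy? You get a barrier of 26.0 kcal/mol for compound Q. The end minus the start of compound Q is 0.2 kcal/mol, too little to call one the lower. The potential imitates ωB97M-V with def2-TZVPD. Read every figure here with that origin in mind. Each molecule has one computed transition state here, and others may exist. How do the barriers compare? The barrier of compound Q is 11.0 kcal/mol higher than that of compound P. Look back at the drawings: methoxy and isopropoxy groups sit on the benzene ring of compound P, and a methylsulfonyl group sits on the phenyl ring of compound Q. These molecules differ in more than the groups next to the axis.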